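`CC(C)/[CH:2]=[S+:7]/[O-:6].CC[C:4](C)=[CH2:5]>>CC[C@@:4]1(C)[O:6][S:7][C@@H:2](C(C)C)[CH2:5]1`

`CC(C)/[CH:2]=[S+:7]/[O-:6].C[C:4](C1CC1)=[CH2:5]>>CC(C)[C@@H:2]1[S:7][O:6][C@:4](C)(C2CC2)[CH2:5]1`

The two reactions drawn here belong to one class: read from left to right, each is a 1,3-dipolar cycloaddition of a sulfine (a thiocarbonyl oxide) to an alkene.

The ethyl member and the cyclopropyl member share one sulfine. Its carbon, C2, carries an isopropyl group and one hydrogen and is double-bonded to S7; S7 bears a positive formal charge and holds O6, which bears a negative one. The other partner in each reaction is an alkene with a methylene end, C5, double-bonded to C4, and C4 also carries a methyl group. Two new bonds form in each reaction: C2-C5 joins the sulfine carbon to the methylene end, and O6-C4 joins the oxygen to the substituted alkene carbon. C2-S7 drops to a single bond, and C5-C4 drops to a single bond. No bond breaks outright, and the product side carries no formal charges. The one group that changes is the remaining substituent on C4: an ethyl group in the ethyl member, and in the cyclopropyl member a cyclopropyl group, a three-membered carbon ring attached through one of its carbons. This group sits directly on C4, an atom that gains a bond. Each product is a five-membered ring of C4, O6, S7, C2 and C5, with the isopropyl group on C2 and the methyl and the changed group on C4.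

One set of geometries, from the gas phase, serves both media; the barriers are given in electronic energy, all of them at B3LYP-D3(BJ)/def2-SVP; the two barriers have the same kind of zero: the separated molecules; two barriers that lie 1.0 kcal/mol or less apart count as too close to call.

In the gas phase one finds a barrier of 6.4 kcal/mol for the ethyl member and of 5.4 kcal/mol for the cyclopropyl member; with 1.0 kcal/mol between the two, the barriers are too close to call.

The ethyl member's barrier stands at 7.4 kcal/mol and the cyclopropyl member's at 6.2 kcal/mol in a conductor-like polarizable continuum model of toluene; the cyclopropyl member's is the lower by 1.2 kcal/mol.

From the gas phase to the conductor-like model of toluene the ethyl member's barrier moves by +1.0 kcal/mol and the cyclopropyl member's by +0.8 kcal/mol: the gap (the cyclopropyl member's barrier less the ethyl member's) goes from -1.0 kcal/mol to -1.2 kcal/mol and so moves by 0.2 kcal/mol.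

Across 436 counted pairs of 356 reactions in this class, 1.2 kcal/mol is the median size of a barrier's move and 0.3 kcal/mol that of a gap's; eight of ten gaps move by 0.6 kcal/mol or less; of the 297 pairs whose gap is called in the gas phase, the order in the conductor-like model of toluene is the same in 272, the reverse in none and too close to call in 25; this pair is among those counted.

When a further pair of the class is taken up, the gap in the gas phase stands for the gap in the conductor-like model of toluene, give or take 0.6 kcal/mol in eight cases of ten; against a gap's 0.3 kcal/mol, a barrier's own median move is 1.2 kcal/mol: twice as much or more; these numbers are on the change of medium alone, not on how true the continuum model is.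

Worked on this pair: a move of 0.2 kcal/mol, within the allowance of 0.6 kcal/mol; the order of the two is too close to call in the gas phase and called in the conductor-like model of toluene, with the cyclopropyl member the lower.

How often such an estimate holds was counted on some computed cases of the class; for further cases it may hold less often.

Oxidised sulfur needs a larger basis than def2-SVP. B3LYP-D3(BJ)/def2-SVP puts the gas-phase barriers too low: on the same geometries ωB97M-V/def2-TZVP gives 17.0 kcal/mol for the ethyl member and 16.3 kcal/mol for the cyclopropyl member.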